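`O=[C:8]1[O:10][C@@H:1]2[CH:11]=[CH:5][C@@:4]1(C(F)(F)F)[C:7](c1cccs1)=[CH:2]2>>O=[C:8]=[O:10].FC(F)(F)[c:4]1[cH:5][cH:11][cH:1][cH:2][c:7]1-c1cccs1`

`O=[C:8]1[O:10][C@@H:1]2[CH:11]=[CH:5][C@@:4]1(C(F)(F)F)[C:7](C(F)(F)F)=[CH:2]2>>O=[C:8]=[O:10].FC(F)(F)[c:4]1[cH:5][cH:11][cH:1][cH:2][c:7]1C(F)(F)F`

The two reactions shown share their class: either one, taken from left to right as drawn, is a retro-Diels-Alder loss of carbon dioxide from the bicyclic adduct of a 2-pyrone and an alkyne.

The 2-thienyl member and the trifluoromethyl member share one bicyclic skeleton on the left-hand side. Its bridgehead atoms C1 and C4 are linked by three bridges: the ester bridge of O10 and C8, the bridge of C11 and C5, and the bridge of C2 and C7. In both members, C4 carries a trifluoromethyl group and C1 a hydrogen atom. The right-hand side of each member consists of two separate molecules: carbon dioxide, which holds C8, O10 and the carbonyl oxygen, and a substituted benzene with the ring atoms C4, C5, C11, C1, C2 and C7.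

Two bonds of the left-hand side break: C4-C8 and C1-O10. O10-C8 rises to a double bond in carbon dioxide. C4-C5, C4-C7, C11-C1 and C1-C2, drawn single on the left, gain double-bond character in the benzene ring. C5-C11 and C7-C2, drawn double on the left, are benzene ring bonds on the right.

The one group that is changed stands on C7: a 2-thienyl group in the 2-thienyl member, a trifluoromethyl group in the trifluoromethyl member. On the left-hand side, C7 is bonded to C4, so the group sits next to an atom of a breaking bond. On the right-hand side, the group stands on C7 of the benzene ring, next to C4 and its trifluoromethyl group.

The four reaction energies are computed at B3LYP-D3(BJ)/def2-SVP for the gas phase; a difference of 1.0 kcal/mol or less is too close to call; above that, the lower reaction energy is the more negative or less positive one; the four numbers rest on the structures optimised at B3LYP-D3(BJ)/def2-SVP, on which the harmonic frequencies are computed at the same level; both reaction energies are defined alike: the difference between the separate, relaxed molecules of the two sides, with the left-hand side subtracted; in the zero-point-corrected energy each molecule's electronic energy is raised by the zero-point energy of its harmonic vibrations. In electronic energy the 2-thienyl member shows a reaction energy of -49.2 kcal/mol, the trifluoromethyl member one of -50.4 kcal/mol: a difference of 1.2 kcal/mol, and the trifluoromethyl member lies lower. In the zero-point-corrected energy, -50.9 kcal/mol is computed as the reaction energy of the 2-thienyl member, -52.0 kcal/mol as that of the trifluoromethyl member; the trifluoromethyl member's reaction energy is the lower of the two, by 1.1 kcal/mol. Run the trifluoromethyl member's reaction forwards and the 2-thienyl member's backwards, on paper: the energy of that exchange is the trifluoromethyl member's reaction energy less the 2-thienyl member's. Between electronic energy and the zero-point-corrected energy the shifts in reaction energy are -1.7 kcal/mol for the 2-thienyl member, -1.6 kcal/mol for the trifluoromethyl member: the difference goes from -1.2 kcal/mol to -1.1 kcal/mol, a change of 0.1 kcal/mol. From 247 reactions of this class 329 pairs were formed and counted: signs aside, the median is 1.8 kcal/mol for a reaction energy's shift and 0.1 kcal/mol for a difference's change, and 0.2 kcal/mol bounds the change in eight pairs out of ten; a lower member is named in electronic energy in 250 pairs; in the zero-point-corrected energy that member stays lower in 243, gives way in none, and the call is too close in 7; this pair is one of the pairs counted for the class. Looking ahead to the next pair of this class, take the difference as it stands in electronic energy and use that value in the zero-point-corrected energy: eight pairs out of ten stay within 0.2 kcal/mol; the lower member stays the lower in 243 of 250 pairs that can be ranked; a difference changes by 0.1 kcal/mol in the median, a reaction energy on its own shifts by 1.8 kcal/mol: at least twice as much; agreement between the two settings is counted; the accuracy of the harmonic treatment is a separate matter. Held against that rule, this pair's difference changes by 0.1 kcal/mol, within the rule's 0.2 kcal/mol; the ranking is the same both times: the trifluoromethyl member lies lower in electronic energy and in the zero-point-corrected energy.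

How often such an estimate holds was counted on some computed cases of the class; for further cases it may hold less often.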